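Let us put the structures on the board: `C/[CH:8]=[N+:2](/C)[O-:3].CC(=O)OC[C:4]#[C:5]C>>CC(=O)OC[C:4]1=[C:5](C)[O:3][N:2](C)[C@@H:8]1C`. On the left, C8 carries a methyl group and a hydrogen and is double-bonded to N2. N2 carries a methyl group of its own and the formal positive charge, and O3, bonded to N2, carries the formal negative charge. In the other molecule, C4 and C5 are the two ends of a triple bond. C5 bears a methyl group, and C4 bears a methylene group joined through oxygen to an acetyl group.

The step drawn here, read from left to right, is a 1,3-dipolar cycloaddition of a nitrone to an alkyne.

Two bonds form, C8-C4 and O3-C5. C8-N2 drops to a single bond, and C4-C5, drawn triple on the left, is drawn double in the product. At the saddle point the reacting atoms form a ring of five atoms.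

We optimise the saddle point and the minima on both sides at B3LYP-D3(BJ)/def2-SVP, and each other level below is a single point on those structures. How high is the barrier at that level, and what is the reaction energy? How far do those two numbers differ at each other level?

To fix terms, here the level is B3LYP-D3(BJ)/def2-SVP in the gas phase, energies are told in electronic energy and a barrier is measured from the separated molecules, save where something else is named. For this saddle point the calculation gives a barrier of 8.2 kcal/mol above the separated molecules, in electronic energy at B3LYP-D3(BJ)/def2-SVP in the gas phase. The step as a whole comes with a -52.2 kcal/mol reaction energy between the separate, relaxed molecules of the two sides, in electronic energy at B3LYP-D3(BJ)/def2-SVP in the gas phase.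

Now we keep the structures. What do we find at the next single point? It gives a barrier of 13.4 kcal/mol above the separated molecules, in electronic energy at M06-2X/6-311+G(d,p)//B3LYP-D3(BJ)/def2-SVP in the gas phase. For the two sides it has a -51.2 kcal/mol reaction energy between the separate, relaxed molecules of the two sides, in electronic energy at M06-2X/6-311+G(d,p)//B3LYP-D3(BJ)/def2-SVP in the gas phase. Going from B3LYP-D3(BJ)/def2-SVP to M06-2X/6-311+G(d,p)//B3LYP-D3(BJ)/def2-SVP, in electronic energy in the gas phase, raises the barrier, counted from the separated molecules, by 5.2 kcal/mol.

Next the saddle point comes with a barrier of 15.5 kcal/mol above the separated molecules, in electronic energy at M06-2X/def2-TZVP//B3LYP-D3(BJ)/def2-SVP in the gas phase. The two sides carry a -49.1 kcal/mol reaction energy between the separate, relaxed molecules of the two sides, in electronic energy at M06-2X/def2-TZVP//B3LYP-D3(BJ)/def2-SVP in the gas phase. Going from B3LYP-D3(BJ)/def2-SVP to M06-2X/def2-TZVP//B3LYP-D3(BJ)/def2-SVP, in electronic energy in the gas phase, raises the barrier, counted from the separated molecules, by 7.3 kcal/mol.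

On these same structures the next single point has a barrier of 11.2 kcal/mol above the separated molecules, in electronic energy at ωB97X-D/def2-SVP//B3LYP-D3(BJ)/def2-SVP in the gas phase. Its figure for the two sides is a -57.3 kcal/mol reaction energy between the separate, relaxed molecules of the two sides, in electronic energy at ωB97X-D/def2-SVP//B3LYP-D3(BJ)/def2-SVP in the gas phase. Going from B3LYP-D3(BJ)/def2-SVP to ωB97X-D/def2-SVP//B3LYP-D3(BJ)/def2-SVP, in electronic energy in the gas phase, raises the barrier, counted from the separated molecules, by 3.0 kcal/mol.

Last, the saddle point has a barrier of 16.6 kcal/mol above the separated molecules, in electronic energy at ωB97X-D/def2-TZVP//B3LYP-D3(BJ)/def2-SVP in the gas phase. The two sides come to a -49.8 kcal/mol reaction energy between the separate, relaxed molecules of the two sides, in electronic energy at ωB97X-D/def2-TZVP//B3LYP-D3(BJ)/def2-SVP in the gas phase. Going from B3LYP-D3(BJ)/def2-SVP to ωB97X-D/def2-TZVP//B3LYP-D3(BJ)/def2-SVP, in electronic energy in the gas phase, raises the barrier, counted from the separated molecules, by 8.4 kcal/mol.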